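The forecaster thought first of how the two reacting ends were arranged when it saw the structures. The step as drawn runs `C/[C:7]([N:4]=[N+:9]=[N-:2])=[N:6]\c1ccc(-c2ccccn2)cc1>>C[c:7]1[n:4][n:9][n:2][n:6]1-c1ccc(-c2ccccn2)cc1`. As drawn, from left to right, this step is an azide-tetrazole ring closure. On the left, C7 bears the methyl group, a double bond to N6 and a single bond to N4, the first atom of the azide chain N4, N9, N2. N6 carries the aryl ring, and that ring in turn carries a pyridyl ring at its para position. The product has a five-membered ring of one carbon and four nitrogens. N6-N2 is the one new bond, and it closes that ring.

The forecaster reasoned that the drawn configuration already placed N2 near N6. It judged that the lone pair on N6 would point at the azide and that no isomerization would be needed before closure. The forecaster assumed that this lone pair, the carbon-nitrogen double bond and the azide pi system would all take part. It argued that no bond would have to break and that the azide would only redistribute its pi electrons. It expected a strong driving force in turning a charge-separated azide into a neutral ring. The forecaster thought that the aryl group on N6 would slow the closure a little by drawing density from the lone pair. It expected the methyl group on C7 to help the closure slightly. The forecaster argued that the linear azide would still have to bend before bonding to N6. It reasoned from these effects to an estimate of the barrier.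

The forecaster pictured N6-N2 at the saddle point as roughly midway between the starting separation and the finished ring bond. It expected the azide to be noticeably bent there. It reasoned that the bond would be partly made and that the stabilization of the ring would be only partly developed. It concluded that the transition state should be central.

Now the calculation. The path has a single stage. Barriers are counted from the minimum at the reactant end of the path; unless something else is named they are given in electronic energy, in the gas phase, at ωB97M-V/def2-TZVP//B3LYP-D3(BJ)/def2-SVP. For the climb to the saddle point the calculation gives a barrier in electronic energy above the minimum at the reactant end of the path at ωB97M-V/def2-TZVP//B3LYP-D3(BJ)/def2-SVP in the gas phase that comes to 14.8 kcal/mol. The blind forecast of 16.0 kcal/mol for the barrier in electronic energy above the minimum at the reactant end of the path at ωB97M-V/def2-TZVP//B3LYP-D3(BJ)/def2-SVP in the gas phase lies 1.2 kcal/mol over the calculated value and counts as a hit. Across the step as a whole the calculation has a reaction energy of -18.3 kcal/mol in electronic energy between the minima at the two ends of the path at ωB97M-V/def2-TZVP//B3LYP-D3(BJ)/def2-SVP in the gas phase.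

The geometry of the new bond comes next. The optimised saddle point has N6-N2 measuring 2.17 Å at the transition state. The forecast of 2.05 Å for N6-N2 is 0.12 Å shorter than the calculated value and counts as a hit. The closed ring has N6-N2 measuring 1.36 Å at the product end of the path.

How far has the reorganization gone at the saddle point? Bond orders are Wiberg bond orders in the IAO basis and charges are IAO charges, at B3LYP-D3(BJ)/def2-SVP. On the imine side the calculation records N6 with a charge of -0.31 e at the reactant end of the path and N6 with a charge of -0.24 e at the transition state. On the azide side stands N2 with a charge of -0.12 e at the reactant end of the path, beside N2 with a charge of -0.07 e at the transition state. The new bond shows a bond order of 0.33 for N6-N2, and N6-N2 has made 24% of its change in bond order. The other changing bonds carry a bond order of 1.15 for C7-N4, a bond order of 1.67 for N6-C7 and a bond order of 2.21 for N9-N2. The blind forecast that the transition state would be central does not hold: the saddle point is early.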